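Student: If a paper quotes one barrier for this cycloaddition, how high is that barrier at other levels of theory?

Start with the structures as drawn. The diene is `C[C:3](=[CH2:2])/[CH:6]=[CH:7]/Cl`. Its reacting ends are C2, a plain methylene end, and C7, which bears a chlorine. A methyl group sits on C3, next to C2, and C6 carries only hydrogen. The other molecule is `N#C/[CH:9]=[CH:1]/Cl`, an alkene with a cyano group on C9 and a chlorine on C1, on opposite sides of the double bond.

Now join them. C2-C9 forms and C7-C1 forms, so a ring closes. In the same step C2-C3 drops to a single bond, C6-C7 drops to a single bond and C9-C1 drops to a single bond, while C3-C6 rises to a double bond. The result is `C[C:3]1=[CH:6][C@H:7](Cl)[C@H:1](Cl)[C@@H:9](C#N)[CH2:2]1`, a cyclohexene in which the two carbons with chlorine, C7 and C1, are neighbours and the carbon with the cyano group, C9, stands next to the methylene C2. At the saddle point the reacting atoms form a ring of six atoms, and the approach is exo.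

The saddle point and the minima on both sides were optimised at B3LYP-D3(BJ)/def2-SVP in the gas phase. All other levels are single points on those structures. Two things are open. How high is the barrier at each level? And what does the reaction energy come to at each?

One convention before any number: energies are given in electronic energy at B3LYP-D3(BJ)/def2-SVP in the gas phase, unless something else is named, and a barrier is counted from the separated molecules.

At the geometry's own level the step has a barrier of 14.0 kcal/mol in electronic energy above the separated molecules at B3LYP-D3(BJ)/def2-SVP in the gas phase. The same step evaluated next has a barrier of 25.6 kcal/mol in electronic energy above the separated molecules at B3LYP/6-31G(d)//B3LYP-D3(BJ)/def2-SVP in the gas phase. A third evaluation yields a barrier of 15.5 kcal/mol in electronic energy above the separated molecules at PBE0-D3(BJ)/def2-TZVP//B3LYP-D3(BJ)/def2-SVP in the gas phase. The fourth comes out as a barrier of 20.2 kcal/mol in electronic energy above the separated molecules at ωB97X-D/6-311+G(d,p)//B3LYP-D3(BJ)/def2-SVP in the gas phase.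

Now the reaction energies, in the same order. Ring closure comes with a reaction energy of -45.8 kcal/mol in electronic energy between the separate, relaxed molecules of the two sides at B3LYP-D3(BJ)/def2-SVP in the gas phase. Then there is a reaction energy of -35.2 kcal/mol in electronic energy between the separate, relaxed molecules of the two sides at B3LYP/6-31G(d)//B3LYP-D3(BJ)/def2-SVP in the gas phase. After that stands a reaction energy of -48.4 kcal/mol in electronic energy between the separate, relaxed molecules of the two sides at PBE0-D3(BJ)/def2-TZVP//B3LYP-D3(BJ)/def2-SVP in the gas phase. The remaining value is a reaction energy of -48.4 kcal/mol in electronic energy between the separate, relaxed molecules of the two sides at ωB97X-D/6-311+G(d,p)//B3LYP-D3(BJ)/def2-SVP in the gas phase.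

That leaves your actual question, the shifts of the barrier against the geometry's own level. Going from B3LYP-D3(BJ)/def2-SVP to B3LYP/6-31G(d)//B3LYP-D3(BJ)/def2-SVP, in electronic energy in the gas phase, raises the barrier, counted from the separated molecules, by 11.6 kcal/mol. Going from B3LYP-D3(BJ)/def2-SVP to PBE0-D3(BJ)/def2-TZVP//B3LYP-D3(BJ)/def2-SVP, in electronic energy in the gas phase, raises the barrier, counted from the separated molecules, by 1.5 kcal/mol. Going from B3LYP-D3(BJ)/def2-SVP to ωB97X-D/6-311+G(d,p)//B3LYP-D3(BJ)/def2-SVP, in electronic energy in the gas phase, raises the barrier, counted from the separated molecules, by 6.2 kcal/mol.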